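`COC(=O)[C@@:9]12C[C@@H](C3CC3)[C@@H:7]([CH:8]=[CH:2]1)[O:1][C:4]2=O`

Two bonds have to break, C9-C4 and C7-O1, and no bond has to be made between atoms that start out unjoined, in this reaction: `COC(=O)[C@@:9]12C[C@@H](C3CC3)[C@@H:7]([CH:8]=[CH:2]1)[O:1][C:4]2=O>>COC(=O)[C:9]1=[CH:2][CH:8]=[CH:7][C@H](C2CC2)C1.O=[C:4]=[O:1]`.

As drawn, from left to right, this step is a retro-Diels-Alder loss of carbon dioxide from the bicyclic adduct of a 2-pyrone and an alkene.

The reactant is a bridged lactone built on a six-membered carbocycle. Its two bridgeheads are C9 and C7, and three bridges of two atoms each join them. One bridge is the alkene pair C2 and C8, each carbon with one hydrogen. The second is the lactone pair O1 and C4. The third is a saturated pair: a methylene carbon on C9 and a methine carbon on C7. That methine carbon carries the cyclopropyl group.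

C9 is a quaternary carbon. It bears the methyl ester group, C2, C4 and the methylene carbon. C7 bears one hydrogen, C8, O1 and the methine carbon. C4 is the lactone carbonyl carbon, with bonds to C9, O1 and its carbonyl oxygen.

One molecule gives two in this step. C9-C4 breaks and C7-O1 breaks, which releases C4 with both of its oxygens. O1-C4 rises to a double bond. In the carbocycle, C9-C2 rises to a double bond, C8-C7 rises to a double bond, and C2-C8 drops to a single bond.

The larger product is a cyclohexadiene, with its two double bonds joined through C2-C8. The ester group now sits on C9 as a substituent of a ring alkene carbon, and C7 is an alkene carbon with one hydrogen. The other product is carbon dioxide, in which C4 bears two doubly bonded oxygens, O1 and the former carbonyl oxygen. None of the changing bonds lies in the ester group, the cyclopropyl group or the methylene carbon.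

Counted from the reactant at its lowest located minimum; in this class one molecule passes through the saddle point; all at B3LYP-D3(BJ)/def2-SVP, geometries and harmonic frequencies too, as an ideal gas at 298.15 K and 1 atm.

From electronic to Gibbs free energy a barrier adds three changes: zero-point energy, thermal enthalpy, and entropy times minus the temperature.

A correction of -2.9 kcal/mol leads from 29.0 kcal/mol in electronic energy to 26.1 kcal/mol in free energy.

The entropy term alone comes to -0.9 kcal/mol: a single molecule keeps its translation and nearly all its rotation on the way to the saddle point.

59 reactions of the class are counted: their median correction is -3.1 kcal/mol, and four of five run from -3.6 kcal/mol to -2.7 kcal/mol; here it lies inside that range.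

Taking 3.1 kcal/mol off the electronic barrier of each of these reactions gave the one in free energy to within 0.5 kcal/mol in at least four cases in five: the margin to keep.

For this reaction the median correction gives 25.9 kcal/mol, the computed barrier 26.1 kcal/mol: a gap of 0.2 kcal/mol, inside the margin.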